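The structures as drawn put a para-methoxyphenyl group on one reacting carbon and a selenium atom on another: `COc1ccc([C:9]#[N+:1][CH2-:6])cc1.C[Se][CH:4]=[CH2:3]>>COc1ccc([C:9]2=[N:1][CH2:6][C@H:4]([Se]C)[CH2:3]2)cc1`. As drawn, from left to right, this step is a 1,3-dipolar cycloaddition of a nitrile ylide to an alkene.

In the ylide `COc1ccc([C:9]#[N+:1][CH2-:6])cc1` three atoms carry the reacting unit: C9, N1 and C6. C9 bears the aryl ring, has no hydrogen, and is joined to N1 by a drawn triple bond. N1 holds the formal positive charge. C6 is a methylene end with two hydrogens, and it holds the formal negative charge. On the aryl ring the methoxy group stands para to C9.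

In the alkene `C[Se][CH:4]=[CH2:3]` a double bond joins C3 and C4. C3 is a terminal methylene carbon with two hydrogens. C4 bears one hydrogen and the selenium atom, whose second bond goes to a methyl group. The alkene carries no other substituent.

Two bonds form between the molecules. C9-C3 joins the aryl-bearing end of the ylide to the methylene end of the alkene, and C6-C4 joins the methylene end of the ylide to the selenium-bearing carbon. C3-C4 drops to a single bond.

New in the product `COc1ccc([C:9]2=[N:1][CH2:6][C@H:4]([Se]C)[CH2:3]2)cc1` is a five-membered ring of C9, N1, C6, C4 and C3, with a carbon-nitrogen double bond between C9 and N1 and no formal charges. C9 now bears the aryl ring and C3, and C4 keeps its selenium atom and its hydrogen as a stereocentre of one drawn configuration.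

On geometries from B3LYP-D3(BJ)/def2-SVP throughout: electronic energies in the gas phase, with barriers from the separated molecules. 12.7 kcal/mol at B3LYP/def2-SVP, 4.3 kcal/mol at B3LYP-D3(BJ)/def2-SVP: this step's barrier moves by -8.4 kcal/mol between the two. Among the 104 steps of its class computed alike the median move is -7.1 kcal/mol; between -8.1 kcal/mol and -6.3 kcal/mol lie eight of ten: this step lies under the lower end of that span. The barrier at B3LYP/def2-SVP with the class's median added came within 1.0 kcal/mol of the barrier at B3LYP-D3(BJ)/def2-SVP in eight of ten or more of these steps: allow for as much on a next step of the class. For this step the sum did not come within the allowance: 5.6 kcal/mol, 1.3 kcal/mol from its barrier at B3LYP-D3(BJ)/def2-SVP; with nothing added the two barriers lie 8.4 kcal/mol apart; this step is itself among the 104 steps counted.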